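Look at the two drawn molecules before anything else. In `Fc1cccc([C:7]#[N+:1][O-:4])c1` the carbon C7 carries a phenyl ring with a fluorine in the meta position, and it is joined in a line to N1 and then to O4, with a formal positive charge on N1 and a formal negative one on O4. In `C[C:6]1=[CH:2]C1` the double bond runs between C6 and C2 inside a ring of three carbons. C6 bears a methyl group, while C2 bears a hydrogen. What has to happen to reach `C[C@@:6]12C[C@@H:2]1[C:7](c1cccc(F)c1)=[N:1][O:4]2`? C7-C2 forms and O4-C6 forms.

How high should the climb be? The forecaster reasoned that the aryl group would steady the nitrile oxide a little. It thought that the fluorine, being meta, should matter only weakly. The methyl group was expected to get slightly in the way on the oxygen side, and the forecaster thought that it would also raise the alkene's orbitals a bit. The forecaster judged the small unsaturated ring decisive, so the climb should lie below that of an ordinary terminal alkene. For the energy of the whole step, the forecaster argued that two pi bonds would be traded for two sigma bonds. It reasoned that part of the ring's stored energy would be set free as well.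

Now you need a convention: energies are given in electronic energy at ωB97M-V/def2-TZVP//B3LYP-D3(BJ)/def2-SVP in the gas phase, unless something else is named, and a barrier is counted from the separated molecules. For this saddle point the calculation gives a barrier of 9.6 kcal/mol in electronic energy above the separated molecules at ωB97M-V/def2-TZVP//B3LYP-D3(BJ)/def2-SVP in the gas phase. On the height of the climb, the blind forecast of 9.0 kcal/mol for the barrier in electronic energy above the separated molecules at ωB97M-V/def2-TZVP//B3LYP-D3(BJ)/def2-SVP in the gas phase was 0.6 kcal/mol too low, which counts as a hit. The product side lies at a reaction energy in electronic energy between the separate, relaxed molecules of the two sides at ωB97M-V/def2-TZVP//B3LYP-D3(BJ)/def2-SVP in the gas phase that comes to -76.0 kcal/mol. The blind forecast of -60.0 kcal/mol for the reaction energy in electronic energy between the separate, relaxed molecules of the two sides at ωB97M-V/def2-TZVP//B3LYP-D3(BJ)/def2-SVP in the gas phase was 16.0 kcal/mol too high.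

From where else can you count? The two partners form a complex on their way in, and from that zero the same saddle point shows a barrier of 14.2 kcal/mol in electronic energy above the complex of the two partners at ωB97M-V/def2-TZVP//B3LYP-D3(BJ)/def2-SVP in the gas phase. At the level of the geometry itself, counted from the complex of the two partners the barrier in electronic energy at B3LYP-D3(BJ)/def2-SVP in the gas phase is 6.3 kcal/mol higher than counted from the separated molecules. The depth of the complex is no sharp number here: in a double-zeta basis close partners borrow each other's basis functions, and that lowers both the complex and the transition state by a few kcal/mol against the separated molecules.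

What do other levels make of the same geometries? Side by side, the barrier in electronic energy above the separated molecules in the gas phase, always with the saddle point and the minima on both sides as optimised at B3LYP-D3(BJ)/def2-SVP, comes to 5.6 kcal/mol at B3LYP-D3(BJ)/def2-SVP, 7.9 kcal/mol at B3LYP-D3(BJ)/def2-TZVP, 10.1 kcal/mol at ωB97X-D/6-311+G(d,p), 9.0 kcal/mol at ωB97X-D/def2-SVP and 9.6 kcal/mol at ωB97M-V/def2-TZVP. Against the geometry's own level, in electronic energy in the gas phase, the change from B3LYP-D3(BJ)/def2-SVP to B3LYP-D3(BJ)/def2-TZVP//B3LYP-D3(BJ)/def2-SVP raises the barrier, counted from the separated molecules, by 2.3 kcal/mol. With another functional, in electronic energy in the gas phase, the change from B3LYP-D3(BJ)/def2-SVP to ωB97X-D/def2-SVP//B3LYP-D3(BJ)/def2-SVP raises the barrier, counted from the separated molecules, by 3.4 kcal/mol, and in electronic energy in the gas phase, the change from B3LYP-D3(BJ)/def2-SVP to ωB97X-D/6-311+G(d,p)//B3LYP-D3(BJ)/def2-SVP raises the barrier, counted from the separated molecules, by 4.5 kcal/mol.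

And a surrounding medium? For acetonitrile, going from the gas phase to a conductor-like polarizable continuum model of acetonitrile at B3LYP-D3(BJ)/def2-SVP, in electronic energy, raises the barrier, counted from the separated molecules, by 1.5 kcal/mol, and going from the gas phase to the SMD (solvation model based on density) continuum model of acetonitrile at B3LYP-D3(BJ)/def2-SVP, in electronic energy, raises the barrier, counted from the separated molecules, by 2.0 kcal/mol. For toluene, going from the gas phase to a conductor-like polarizable continuum model of toluene at B3LYP-D3(BJ)/def2-SVP, in electronic energy, moves the barrier, counted from the separated molecules, by 0.8 kcal/mol, which counts as about the same, and going from the gas phase to the SMD (solvation model based on density) continuum model of toluene at B3LYP-D3(BJ)/def2-SVP, in electronic energy, raises the barrier, counted from the separated molecules, by 2.1 kcal/mol.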